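Both reactions bring together methane, `[CH4:3]`, and an isocyanate. In the (methylideneamino)carbonyl member the isocyanate is `C=NC(=O)[N:9]=[C:5]=O`, in the 2-aminopropan-2-yl member it is `CC(C)(N)[N:9]=[C:5]=O`. The drawn structures name the bonds that must change. C3-H3 of methane breaks. C3-C5 forms at the central carbon of the isocyanate, and N9-H3 forms at its nitrogen. N9-C5 drops to a single bond. At the transition state the reacting atoms C3, H3, N9 and C5 make a ring of four atoms. The products are `C=NC(=O)[NH:9][C:5]([CH3:3])=O` and `[CH3:3][C:5](=O)[NH:9]C(C)(C)N`, each a single molecule with an acetyl group on N9.

The one change sits on N9 itself, an atom that receives a new bond to hydrogen and is the direct neighbour of C5. In one member N9 carries a carbonyl carbon that in turn bears a methylideneamino group. In the other member N9 carries a carbon with two methyl groups and an amino group.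

The forecaster reasoned that an acyl group on N9 would pull electron density out of the cumulated system and that C5 would thereby become a readier acceptor for the methane carbon. It reasoned further that negative charge gathering on N9 could be spread over the neighbouring carbonyl oxygen. The forecaster thought that the reduced basicity of N9 would work the other way, but it judged the attack at C5 to be the harder part. For the alkyl group the forecaster argued that donation would leave C5 less willing to accept carbon. The forecaster assumed that the geminal amino group would sit too far off to assist the hydrogen transfer. The acyl member was therefore expected to have the lower barrier, by a definite margin.

On the energies, barriers are counted from the separate reactants, each as the data set optimised it on its own; unless something else is named they are given in electronic energy, in the gas phase, at B3LYP-D3/TZVP. The energies are the RGD1 data set's own, at B3LYP-D3/TZVP; the set assigned each saddle point to its reaction with a trained classifier and reports no path followed from any of them at a DFT level; bond orders and charges are ours, at B3LYP-D3(BJ)/def2-SVP on the data set's geometries. As to which member has which barrier, the blind forecast that the (methylideneamino)carbonyl member would have the lower barrier holds: the barrier in electronic energy at B3LYP-D3/TZVP in the gas phase (above the separate reactants, each as the data set optimised it on its own) for the 2-aminopropan-2-yl member, 71.1 kcal/mol, is higher than that for the (methylideneamino)carbonyl member, 70.0 kcal/mol. Between the two members, the barrier in electronic energy at B3LYP-D3/TZVP in the gas phase (above the separate reactants, each as the data set optimised it on its own) of the 2-aminopropan-2-yl member lies 1.1 kcal/mol above that of the (methylideneamino)carbonyl member. The blind forecast of 4.0 kcal/mol for the gap by which the (methylideneamino)carbonyl member would lie below the other, both barriers taken in electronic energy at B3LYP-D3/TZVP in the gas phase (above the separate reactants, each as the data set optimised it on its own), came out 2.9 kcal/mol too large.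

Next come the two saddle points, bond by bond; the bond orders are of Wiberg's kind, in the IAO basis and the charges are IAO charges, at B3LYP-D3(BJ)/def2-SVP on the data set's geometries. The varied group stands on N9, and the bond to ask about is N9-H3, set against the bond that gives up the same hydrogen: at the transition state of the (methylideneamino)carbonyl member, N9-H3 is less advanced than C3-H3, and at the transition state of the 2-aminopropan-2-yl member, N9-H3 is less advanced than C3-H3. For the carbon-carbon bond of the alkyl case, at the transition state of the 2-aminopropan-2-yl member, C3-C5 and N9-H3 are about equally far along. Side by side, the two members are about the same in the share of its change in bond order that C3-C5 has made, the share of its change in bond order that N9-H3 has made, the share of its change in bond order that C3-H3 has made, the charge on C3, the charge on H3 and the charge on N9, all at the transition state. The neighbour of N9 carries a charge of 0.51 e on C5 at the transition state of the (methylideneamino)carbonyl member and a charge of 0.49 e on C5 at the transition state of the 2-aminopropan-2-yl member. On the position of the saddle point, the transition state is central in both members. For the product side, the reaction energy in electronic energy at B3LYP-D3/TZVP in the gas phase (between the molecules of the two sides, each as the data set optimised it on its own) for the 2-aminopropan-2-yl member, -10.2 kcal/mol, is higher than that for the (methylideneamino)carbonyl member, -18.6 kcal/mol.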